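Notes on this one, straight from the drawing: `COC(OC)[C:9]#[N+:3][CH-:5]/[C:1](C)=[N:7]/C>>COC(OC)[c:9]1[n:7](C)[c:1](C)[cH:5][n:3]1`, where C9 carries a dimethoxymethyl group, N7 carries a methyl group, and C1, bonded to N7, carries a second methyl group. The step drawn here, read from left to right, is a ring closure of a C-imidoyl nitrile ylide to an imidazole. On the left stands an open chain with formal charges on two neighbouring atoms: N3 is positive and C5 is negative. C9 is triply bonded to N3, N3 is singly bonded to C5, and C5, which bears one hydrogen, is singly bonded to C1. C1 is doubly bonded to N7. C9 and N7 stand at the two ends of this five-atom stretch. On the right stands a neutral molecule, `COC(OC)[c:9]1[n:3][cH:5][c:1](C)[n:7]1C`, with a five-membered ring of C9, N7, C1, C5 and N3. The one new bond is C9-N7, and no bond between two atoms is gone on the product side. Written with alternating bonds, the ring has C5-C1 rising to a double bond and C1-N7 dropping to a single bond, while C9-N3 is a double bond where the left side has a triple one. C9 now has three neighbours: N3, N7 and the carbon of the dimethoxymethyl group. N7 is now bonded to three carbons: C9, C1 and its methyl carbon.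

One set of geometries, optimised at B3LYP-D3(BJ)/def2-SVP, serves both levels; the energies are electronic, in the gas phase; by reaction energy is meant the difference between the reactant and the product, each at its lowest located minimum. This step's reaction energy reads -63.8 kcal/mol at B3LYP-D3(BJ)/def2-SVP and -70.0 kcal/mol at ωB97M-V/def2-TZVP: a shift of -6.2 kcal/mol. Over 43 counted steps of this class, the same change of level shifts the reaction energy by -6.6 kcal/mol in the median, by -7.4 kcal/mol to -6.0 kcal/mol in eight of ten; this step, one of those counted, lies inside that span. For a further step in this class, its reaction energy at B3LYP-D3(BJ)/def2-SVP less 6.6 kcal/mol stands for the one at ωB97M-V/def2-TZVP, allowing 0.8 kcal/mol, that span's farthest reach from its median; that margin is on the change of level alone. This step by the rule: -63.8 kcal/mol less 6.6 kcal/mol comes to -70.4 kcal/mol; the calculation at ωB97M-V/def2-TZVP has -70.0 kcal/mol, 0.4 kcal/mol away, inside the margin.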